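`[F:8][C:9][F:1].CC(C)(Cl)[C:3]#[CH:6]`

C9-C6 and C9-C3 are the two bonds to be made in `[F:8][C:9][F:1].CC(C)(Cl)[C:3]#[CH:6]>>CC(C)(Cl)[C:3]1=[CH:6][C@@:9]1([F:8])[F:1]`, and no bond is drawn as broken. As drawn, from left to right, this step is an addition of a singlet carbene to an alkyne (a cyclopropene forms). The carbene `[F:8][C:9][F:1]` has one carbon, C9, drawn with two bonds, one to F8 and one to F1, and with no hydrogen. The alkyne `[CH:6]#[C:3]C(C)(C)Cl` has its triple bond between C6 and C3. C6 is the terminal carbon and bears one hydrogen; C3 bears a carbon that carries two methyl groups and a chlorine atom. In the cyclopropene `CC(C)(Cl)[C:3]1=[CH:6][C:9]1([F:8])[F:1]`, the three-membered ring consists of C9, C6 and C3. C6-C3 is drawn there as a double bond, and C9 has four single bonds, to F8, F1, C6 and C3. Barriers are told in electronic energy, at B3LYP-D3(BJ)/def2-SVP; a barrier is counted from the separated molecules; every structure stays as optimised in the gas phase; a solvent model changes the energy alone. For this step a barrier of 5.6 kcal/mol in the gas phase stands beside one of 7.1 kcal/mol in a conductor-like polarizable continuum model of acetonitrile, a shift of +1.5 kcal/mol with the change of medium. Across the 101 steps counted in this class, the barrier shifts by a median of +1.3 kcal/mol, in eight of ten steps by +0.9 kcal/mol to +1.7 kcal/mol; this step belongs to those counted and lies within that span. Where a further step of this class comes in, the barrier in the conductor-like model of acetonitrile is estimated as the one in the gas phase plus 1.3 kcal/mol, the margin being 0.4 kcal/mol, the span's greatest distance from the median; the margin is on the shift alone, not on how true the continuum model is. Taking this step as the case, 5.6 kcal/mol plus 1.3 kcal/mol is 6.9 kcal/mol; the barrier computed in the conductor-like model of acetonitrile is 7.1 kcal/mol; the gap, 0.2 kcal/mol, lies inside the margin; with nothing added the gap would be 1.5 kcal/mol.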